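Look with me at the reactant, `C[C:9]1=[CH:6][N:3]2[CH:5]=[N:8][C:1]12O`, and read off what is attached where. C1 carries a hydroxyl group and is bonded to N3, to N8 and to C9. C9 carries a methyl group and is drawn with a double bond to C6, and C6 is bonded to N3. On the other side, N3 is bonded to C5, and C5 is drawn with a double bond to N8. So C1 and N3 are the two atoms shared by both rings: two four-membered rings are joined along one bond.

Now look at the product, `C[c:9]1[cH:6][n:3][cH:5][n:8][c:1]1O`. What has happened to the bond between the two shared atoms? C1-N3 breaks. With that bond gone, the two small rings merge into a single six-membered ring, still bearing the hydroxyl group on C1 and the methyl group on C9. No other bond is made or cut; the remaining bonds of the ring only redistribute their bond order. At the saddle point the reacting atoms form a ring of four atoms.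

Where do the structures come from? The saddle point and the minima on both sides of it were optimised at B3LYP-D3(BJ)/def2-SVP in the gas phase, and each of the other levels is a single-point energy on those structures. Before any energy, the convention: barriers are counted from the minimum at the reactant end of the path; unless something else is named they are given in electronic energy, in the gas phase, at B3LYP-D3(BJ)/def2-SVP.

Two things are open, then. How does the barrier move when you change the level? And how high is it at each level?

Take the shifts in turn, beginning with the level nearest in name to the geometry's own. Set against B3LYP-D3(BJ)/def2-SVP, B3LYP/def2-SVP//B3LYP-D3(BJ)/def2-SVP moves the barrier, counted from the minimum at the reactant end of the path, by 0.2 kcal/mol, which counts as about the same, both in electronic energy in the gas phase. What about the next level? Set against B3LYP-D3(BJ)/def2-SVP, M06-2X/def2-TZVP//B3LYP-D3(BJ)/def2-SVP raises the barrier, counted from the minimum at the reactant end of the path, by 3.9 kcal/mol, both in electronic energy in the gas phase. And for the remaining one, set against B3LYP-D3(BJ)/def2-SVP, ωB97M-V/def2-TZVP//B3LYP-D3(BJ)/def2-SVP raises the barrier, counted from the minimum at the reactant end of the path, by 3.2 kcal/mol, both in electronic energy in the gas phase.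

Now you can place the barriers themselves side by side, in that same order of levels: keeping the structures of the saddle point and of the minima on both sides as B3LYP-D3(BJ)/def2-SVP gave them, the barrier in electronic energy above the minimum at the reactant end of the path in the gas phase is 10.3 kcal/mol at B3LYP-D3(BJ)/def2-SVP, 10.5 kcal/mol at B3LYP/def2-SVP, 14.2 kcal/mol at M06-2X/def2-TZVP and 13.5 kcal/mol at ωB97M-V/def2-TZVP.

That leaves the reaction energies for the opening of the bicycle. The geometry's own level yields a -88.1 kcal/mol reaction energy in electronic energy between the minima at the two ends of the path at B3LYP-D3(BJ)/def2-SVP in the gas phase. Next in line you find a -87.1 kcal/mol reaction energy in electronic energy between the minima at the two ends of the path at B3LYP/def2-SVP//B3LYP-D3(BJ)/def2-SVP in the gas phase. Going on, the single points come out as a -82.0 kcal/mol reaction energy in electronic energy between the minima at the two ends of the path at M06-2X/def2-TZVP//B3LYP-D3(BJ)/def2-SVP in the gas phase. The list closes with a -79.7 kcal/mol reaction energy in electronic energy between the minima at the two ends of the path at ωB97M-V/def2-TZVP//B3LYP-D3(BJ)/def2-SVP in the gas phase.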